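Bonds to make in `CC[N+:2](=[CH2:8])[O-:4].COC(=O)OC[C:6]#[CH:1]>>CC[N:2]1[CH2:8][C:6](COC(=O)OC)=[CH:1][O:4]1`: C8-C6 forms from the methylene carbon of the nitrone to the inner carbon of the alkyne, and O4-C1 forms from the nitrone oxygen to the terminal alkyne carbon. No bond is drawn as breaking outright. C8-N2 drops to a single bond, and C6-C1 drops from a triple to a double bond.

Now the nitrone: N2 carries an ethyl group and is bonded to both C8 and O4, with a formal positive charge on N2 and a formal negative charge on O4. C8 is a bare methylene, two hydrogens and no substituent.

The alkyne is terminal: C1 carries one hydrogen, and C6 carries a methylene group whose oxygen leads on to a carbonyl carbon bearing a methoxy group, a methyl carbonate.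

The product has a new ring of five atoms, with N2 and O4 neutral, C8 a ring methylene between N2 and C6, and C1 a ring carbon holding O4 and its hydrogen.

We have computed 39 reactions of this reaction's class ourselves and counted them into a card (the numbers of one class's reactions, counted together); as drawn, each of them is a 1,3-dipolar cycloaddition of a nitrone to an alkyne; they all pair a nitrone with a terminal alkyne; where a reaction has more than one path, the card counts the one that bonds the substituted carbon of the alkyne to the carbon end of the dipole. Electronic energies throughout, at ωB97M-V/def2-TZVP//B3LYP-D3(BJ)/def2-SVP in the gas phase; barriers are measured from the separated molecules. The card's median barrier is 11.8 kcal/mol, and eight of ten of its barriers lie between 9.1 kcal/mol and 13.7 kcal/mol. As an estimate for a member left out, the median of the others has a mean absolute error of 1.8 kcal/mol; for 62% of the members it lies within two kcal/mol. Left out in its turn, this reaction is given 11.8 kcal/mol. This reaction's own calculation finds a barrier of 11.3 kcal/mol. This reaction's barrier falls inside the span of eight of ten of the card's barriers. The estimate missed by 0.5 kcal/mol, too high; that is smaller than the card's mean error of 1.8 kcal/mol. At the saddle point, C8-C6 spans 2.16 Å to 2.26 Å over the card's middle eight tenths, is estimated at 2.23 Å and calculated at 2.21 Å; O4-C1 spans 1.98 Å to 2.12 Å over the card's middle eight tenths, is estimated at 2.08 Å and calculated at 2.07 Å.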